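Start with the two partners lying side by side, every bond still as drawn. One is `CC(=O)[N-:7][N+:3](C)=[CH2:6]`. Its methylene end C6 is double-bonded to the positively charged N3, which also carries a methyl group, and N3 is bonded to the negatively charged N7, which carries the acetyl group. The other partner is `CN(C)[CH:5]=[CH2:8]`, an alkene whose inner carbon C5 bears the dimethylamino group and whose outer carbon C8 is a plain methylene end.

The product is `CC(=O)[N:7]1[N:3](C)[CH2:6][C@H:5](N(C)C)[CH2:8]1`, a saturated five-membered ring with two neighbouring nitrogens. Comparing the drawings tells what has to happen. C6-C5 forms, which ties the methylene end of the first partner to the carbon that bears the dimethylamino group. N7-C8 forms, which ties the acylated nitrogen to the outer alkene carbon. Within the partners, C6-N3 drops to a single bond, and C5-C8 drops to a single bond as well. The formal charges on N3 and N7 are gone in the ring. The path followed here is the exo one.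

Three questions are open for a chemist who wants to use this cycloaddition. Does the ring close in one go, or is there a stop on the way? Where along the bond changes does the top of the hill sit? And how high is that hill?

A few conventions come before any figure: the bond orders are of Wiberg's kind, in the IAO basis and the charges are IAO charges. For the energies, barriers are counted from the complex of the two partners; unless something else is named they are given in electronic energy, in the gas phase, at B3LYP-D3(BJ)/def2-SVP.

On the matter of a stop on the way, the path has a single stage. The place to look next is the top of the hill, and there the things to watch are the two gaps that must close, from C6 to C5 and from N7 to C8. As for its location, the transition state lies at 50% of the stretch of the path in which the bonds change. In the optimised geometry, at 50% of the stretch of the path in which the bonds change the electronic energy at B3LYP-D3(BJ)/def2-SVP in the gas phase is 17.2 kcal/mol above the complex of the two partners, with C6-C5 at 2.19 Å (bond order 0.38), N7-C8 at 2.17 Å (0.34). How do those bond orders rank the saddle point? Judged by how far the bond changes have come, the transition state is early.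

For each new bond one can also ask where its own midpoint falls. The calculation finds that C6-C5 is half changed at 56% of the stretch of the path in which the bonds change, and that N7-C8 is half changed at 60% of that stretch.

Now the height. The path's own level yields a barrier in electronic energy above the complex of the two partners at B3LYP-D3(BJ)/def2-SVP in the gas phase that comes to 17.2 kcal/mol. A single-point energy on the same geometries gives a barrier in electronic energy above the complex of the two partners at ωB97M-V/def2-TZVP//B3LYP-D3(BJ)/def2-SVP in the gas phase that comes to 21.0 kcal/mol.

What is left is the product end of the path. The thing to inspect there is how close the two new ring bonds have come to ordinary single-bond lengths, and where the energy stands against the starting complex. Close to the finished ring, at 96% of the stretch of the path in which the bonds change the electronic energy at B3LYP-D3(BJ)/def2-SVP in the gas phase is 16.5 kcal/mol below the complex of the two partners, with C6-C5 at 1.62 Å (bond order 0.92), N7-C8 at 1.64 Å (0.89).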